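Methyl groups, ring-fusion carbons and bare ring edges line the moving bonds on our board, and we take those neighbours first. Both energies and geometries come from OrbMol v2, a neural network potential. Case A is `c1c[cH:6][c:3]([c:1]2c1cccc2)-[n:5]1[n:8]nc([c:4]1[CH3:2])C(Nc1nc2c(cccc2)cc1)=O`. Of the four atoms beside the axis of case A, C1 belongs to a fused ring, C6 bears a hydrogen, C4 bears a methyl group and N8 is bare. N5 sits in a five-membered ring with three adjacent nitrogens, and C3 sits in a pair of fused six-membered carbon rings. An amide on the five-membered ring leads out to another fused pair of six-membered rings, this one holding a ring nitrogen. In the flat form of case A C4 lines up with C6, and N8 with C1. The angle between the two ring planes of case A reads 0° at the top of the barrier, against about 75° in the starting form and about 75° in the final form. On the edge where C4 of case A faces C6, the closest contact at the top of the barrier is H2···H6 at 2.00 Å.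

Case B is `c1c(Cc2cc3[c:12]([c:10]([cH:14]cc3)-[n:13]3[n:11]cc(C(NCCOC)=O)[c:16]3[CH3:9])s2)cccc1C(F)(F)F`. Next to the axis of case B, N11 is bare, C16 bears a methyl group, C14 bears a hydrogen and C12 belongs to a fused ring. N13 belongs to a five-membered ring with two adjacent nitrogens, and C10 belongs to a six-membered ring fused to a five-membered ring that holds sulfur, with C12 bonded to that sulfur. Out on the edges hang an amide with a methoxyethyl chain and a benzyl group bearing a trifluoromethyl group. At the top of the barrier C16 of case B faces C14 and N11 faces C12. The twist of one ring against the other of case B reads 0° at the top of the barrier, against about 50° in the starting form and about 50° in the final form. At the top of the barrier, where C16 of case B meets C14, H9···H14 is down to 2.05 Å.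

Case C is `C(Oc1c[cH:20][c:17](-[n:24]2[c:23](nc3c(NC(C4CC4)C4CC4)nc(n[c:21]23)C)[CH3:18])[c:19](c1)F)(F)F`. Next to the axis of case C, C21 belongs to a fused ring, C23 bears a methyl group, C20 bears a hydrogen and C19 bears a fluorine. N24 sits in the five-membered half of a fused pair of rings, a five-membered ring on a six-membered ring, with four ring nitrogens between them, and C17 sits in a single six-membered ring. That single ring carries a difluoromethoxy group, and the fused pair carries a further methyl group and an amino group with two cyclopropyl rings on one carbon. Going through the plane brings C23 of case C past C20 and C21 past C19. The angle between the two ring planes of case C is about 70° in the starting form, 0° at the top of the barrier and about 70° in the final form. Where C23 of case C passes C20, H18···H20 closes to 1.92 Å at the top of the barrier.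

We now have three axes, N5-C3, N13-C10 and N24-C17, each joining a nitrogen of a five-membered ring to a carbon of a six-membered ring. Each shows a rotation around the bond linking two aromatic rings, through the flat form. How do the three barriers rank? The measure is gas-phase electronic energy, from the starting minimum. On the board we write a climb of 3.5 kcal/mol to the saddle point for case B and a climb of 11.2 kcal/mol to the saddle point for case A. Beside them we add a saddle point 19.4 kcal/mol above the start for case C. Each barrier comes from one starting conformer only. End minus start of case A comes to 0.0 kcal/mol, and the two count as level. The end of case B lies at 0.1 kcal/mol against the start, which counts as level. The end of case C lies at 0.2 kcal/mol against the start, which counts as level. We now line the three climbs up on the board. The barriers rise in the order case B, case A, case C. We keep the amide of case A, the methoxyethyl chain of case B and the cyclopropyl rings of case C in view. The molecules differ in more than the groups next to the axis. We take every energy on this board from one and the same calculation. The potential aims to copy ωB97M-V/def2-TZVPD. Each saddle point we wrote is reached by rotating about the moving bond. Each molecule has one computed transition state here, and others may exist.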